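On seeing `C/[N:2]=[N+:5](\C)[N-:3]c1ccccc1F.Br[C:1]#[CH:7]>>C[N:2]1[N:5](C)[N:3](c2ccccc2F)[C:1](Br)=[CH:7]1`, the forecaster thought of the negative end of the nitrogen chain. As drawn, from left to right, this step is a 1,3-dipolar cycloaddition of an azimine to an alkyne. Partner A is `C/[N:2]=[N+:5](\C)[N-:3]c1ccccc1F`, which bears N2, N3 and N5, and partner B is `[CH:7]#[C:1]Br`, which bears C1 and C7.

Reading the drawing as a chemist would, the chain runs N2, N5, N3. N2 carries a methyl group, N5 carries another methyl group and the formal positive charge, and N3 carries the fluorophenyl group and the formal negative charge. On the other side a triple bond joins C1 and C7, with the bromine on C1 and a hydrogen on C7. Two new bonds must form, N2-C7 and N3-C1, so the atoms N2, N5, N3, C1 and C7 close into a five-membered ring. In the drawn product N2-N5 drops to a single bond, a double bond joins C1 and C7, and every substituent stays on its original atom.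

The forecaster reasoned that N3 should be the strongly nucleophilic end of partner A. It expected the whole nitrogen chain to have a high-lying occupied orbital. The forecaster argued that the bromine on C1 would leave the alkyne somewhat electron poor and polarized. Electrons should then flow from partner A into partner B, and that should make the climb easier than for an ordinary azide and a simple alkyne. The forecaster expected two main costs in that climb, the bending of the linear alkyne and the loss of conjugation in the dipole. The two new bonds should differ. N3 should reach toward C1, since the bromine was thought to help carry charge on the carbon skeleton. The forecaster expected N3-C1 to be the more advanced bond and N2-C7 to trail it. Both should still be long at the saddle point. The forecaster concluded that the saddle point would be central, because the uneven pull should draw N3-C1 in.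

Energies are given in electronic energy at M06-2X/def2-TZVP//B3LYP-D3(BJ)/def2-SVP in the gas phase, unless something else is named, and a barrier is counted from the complex of the two partners. The path has a single stage. The overall balance of the step comes out as a reaction energy in electronic energy between the minima at the two ends of the path at M06-2X/def2-TZVP//B3LYP-D3(BJ)/def2-SVP in the gas phase that comes to -50.0 kcal/mol.

The bill for reaching the saddle point starts with the two partners: the 10.3 kcal/mol of electronic energy to distort partner A, the 13.1 kcal/mol of electronic energy to distort partner B and the electronic interaction energy of -13.2 kcal/mol between them add up to the barrier of 10.2 kcal/mol in electronic energy above the separated molecules at B3LYP-D3(BJ)/def2-SVP in the gas phase. Next come the orbitals of each partner taken alone. Partner A brings the HOMO of partner A at -5.6 eV at B3LYP-D3(BJ)/def2-SVP and the LUMO of partner A at -1.2 eV at B3LYP-D3(BJ)/def2-SVP. Partner B brings the HOMO of partner B at -7.4 eV at B3LYP-D3(BJ)/def2-SVP and the LUMO of partner B at 0.0 eV at B3LYP-D3(BJ)/def2-SVP. The gap from the HOMO of partner A to the LUMO of partner B at B3LYP-D3(BJ)/def2-SVP, 5.6 eV, is smaller than the gap from the HOMO of partner B to the LUMO of partner A at B3LYP-D3(BJ)/def2-SVP, 6.2 eV.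

A surrounding medium is the next thing a synthetic chemist asks about. Going from the gas phase to the SMD (solvation model based on density) continuum model of acetonitrile at B3LYP-D3(BJ)/def2-SVP, in electronic energy, raises the barrier, counted from the separated molecules, by 1.4 kcal/mol. Going from the gas phase to the SMD (solvation model based on density) continuum model of toluene at B3LYP-D3(BJ)/def2-SVP, in electronic energy, moves the barrier, counted from the separated molecules, by 0.3 kcal/mol, which counts as about the same.

Now for the height of the step itself. The calculation arrives at a barrier of 21.6 kcal/mol in electronic energy above the complex of the two partners at M06-2X/def2-TZVP//B3LYP-D3(BJ)/def2-SVP in the gas phase. The blind forecast of 15.0 kcal/mol for the barrier in electronic energy above the complex of the two partners at M06-2X/def2-TZVP//B3LYP-D3(BJ)/def2-SVP in the gas phase lies 6.6 kcal/mol under the calculated value.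

Geometry comes next, the part a synthetic chemist can picture. Two lengths in the finished ring give a yardstick: the calculation has N2-C7 at 1.42 Å at the product end of the path and N3-C1 at 1.41 Å. The optimised saddle point has N2-C7 at 2.02 Å at the transition state. The forecast of 2.35 Å for N2-C7 is 0.33 Å longer than the calculated value. The other new bond shows N3-C1 at 2.41 Å. The forecast of 2.15 Å for N3-C1 is 0.26 Å shorter than the calculated value.

That leaves the look of the saddle point as a whole. Charges are IAO charges and bond orders are Wiberg bond orders in the IAO basis, at B3LYP-D3(BJ)/def2-SVP. The two new bonds show N2-C7 with a bond order of 0.39 at the transition state and N3-C1 with a bond order of 0.23. The bonds of the chain and of the alkyne show N2-N5 with a bond order of 1.29, C7-C1 with a bond order of 2.46 and N5-N3 with a bond order of 1.31. Across the two partners, partner A has given up 0.10 e of charge at the transition state and partner B has taken up 0.10 e of charge at the transition state. N2-C7 stands at 37% of its change in bond order at the transition state, and N3-C1 stands at 22% of its change in bond order. The forecast that N3-C1 would be the more advanced bond does not hold: N2-C7 leads. On average the two forming bonds stand at 29% of their change in bond order. The blind forecast that the transition state would be central does not hold: the saddle point is early.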